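Which bonds have to be made and broken, atom by atom? You read them off the labels in this drawing: `C[C:6](C)=[C:3]=O.CC[C:9](C)=[C:5]=O>>CC[C@@:9]1(C)[C:3](=O)[C:6](C)(C)[C:5]1=O`.

The step drawn here, read from left to right, is a [2+2] cycloaddition of two ketenes to a cyclobutane-1,3-dione.

Take the left-hand molecule. It is a ketene in which C6 is doubly bonded to C3, C3 is doubly bonded to oxygen, and C6 carries two methyl groups. And the other molecule? It is a ketene too, with C9 doubly bonded to C5 and C5 doubly bonded to oxygen, and C9 carries one methyl group and one ethyl group.

Which new bonds do you need? Two bonds form: C6-C5 joins the end carbon of one ketene to the central carbon of the other, and C3-C9 joins the central carbon of that ketene to the end carbon of its partner. What happens to the double bonds between carbons? C6-C3 drops to a single bond, and C9-C5 drops to a single bond.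

What do you get? The product has a ring of four carbons, running from C9 to C3, on to C6, on to C5 and back to C9. Around that ring, C3 and C5, each with its oxygen, alternate with C6 and C9.

Barriers are heights above the separated molecules; barriers are told in electronic energy, at B3LYP-D3(BJ)/def2-SVP; a solvent model enters by single points alone, on the geometries optimised in the gas phase. For this step the calculation gives a barrier of 14.7 kcal/mol in the gas phase and of 9.5 kcal/mol in a conductor-like polarizable continuum model of acetonitrile; the shift with the change of medium is -5.2 kcal/mol. With 45 steps of this class counted, the same change of medium shifts the barrier by -4.7 kcal/mol in the median, and by -6.5 kcal/mol to -3.3 kcal/mol in eight of ten; this step does not belong to those counted and lies within that span. If a further step of this class is in question, the barrier in the gas phase less 4.7 kcal/mol serves as the estimate of the one in the conductor-like model of acetonitrile; the margin that goes with the estimate is 1.8 kcal/mol, the span's greatest distance from the median; the margin is on the shift alone, not on how true the continuum model is. Taking this step as the case, 14.7 kcal/mol less 4.7 kcal/mol is 10.0 kcal/mol, beside 9.5 kcal/mol computed in the conductor-like model of acetonitrile, so that 0.5 kcal/mol lies between the two, inside the margin; the barrier in the gas phase, left as it is, lies 5.2 kcal/mol from the value computed in the conductor-like model of acetonitrile.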